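The atom labels in `c1coc([C:9](/[CH:5]=[CH:6]/CCC[CH:3]=[CH2:2])=[CH2:8])n1>>c1coc([C:9]2=[CH:5][C@@H:6]3CCC[C@H:3]3[CH2:2][CH2:8]2)n1` name the bonds to be made and broken. The step drawn here, read from left to right, is an intramolecular Diels-Alder reaction. The reactant is one molecule whose open chain has three carbon-carbon double bonds: those between C9 and C8 and between C5 and C6 make up a conjugated diene, and the one between C3 and C2 is a terminal alkene. The double bond between C5 and C6 is drawn with E geometry. C9 carries an oxazole ring, attached through the ring carbon that lies between oxygen and nitrogen. C8 and C2 are methylene ends, and a chain of three methylene groups links C6 to C3. The product is also one molecule, a bicycle with two carbocycles. C6-C3 and C8-C2 are the new bonds. C9-C8, C6-C5 and C3-C2 each drop to a single bond, while C5-C9 rises to a double bond. The six-membered ring runs through C9, C5, C6, C3, C2 and C8, with its one double bond between C9 and C5. The five-membered ring consists of C6, C3 and the three methylene groups, and the two rings share the C6-C3 bond. Throughout this class one molecule becomes another; geometries, harmonic frequencies and energies are all computed at B3LYP-D3(BJ)/def2-SVP in the gas phase; for both reaction energies the reactant side's energy is taken off the product side's: a difference between the reactant and the product, each at its lowest located minimum. A correction of +3.9 kcal/mol leads from this step's reaction energy of -36.1 kcal/mol in electronic energy to -32.2 kcal/mol with zero-point energy. Every vibration keeps some energy even at absolute zero, its zero-point energy; no molecule is gained or lost here, so the correction reflects stiffer or softer vibrations, not more or fewer of them. Whatever the class, over 14,077 computed steps in which one molecule becomes another, the largest with 26 non-hydrogen atoms, the median correction is 0.0 kcal/mol, four in five from -0.9 kcal/mol to +1.8 kcal/mol; for any such step of a class not counted here the electronic reaction energy stands as the estimate; margin 1.8 kcal/mol. Set apart as this class, 360 counted steps show a median correction of +4.1 kcal/mol, with +3.6 kcal/mol to +4.6 kcal/mol for four in five; this step's own correction lies inside that range. The reaction energy with zero-point energy of a further step of this class is estimated by its electronic reaction energy plus 4.1 kcal/mol, the margin being 0.5 kcal/mol, as far as that range reaches from the median; both margins are on the correction between the two kinds of energy, neither on the level's own error. On this step the coarser rule adds nothing: -36.1 kcal/mol against -32.2 kcal/mol computed, 3.9 kcal/mol apart, outside the coarser rule's margin of 1.8 kcal/mol. By the class's median, -36.1 kcal/mol plus 4.1 kcal/mol, the estimate for this step is -32.0 kcal/mol: a gap of 0.2 kcal/mol to the computed -32.2 kcal/mol, inside the class's margin of 0.5 kcal/mol; here the class's rule comes nearer.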